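In `CC(=O)O[C@H]1C[C@H:2]2[N:8]=[N:4][C@@H:9]1[CH:1]=[N:3]2>>CC(=O)O[C@H]1C[CH:2]=[N:3][CH:1]=[CH:9]1.[N:4]#[N:8]` the bonds to make and break are these: C9-N4 breaks, N8-C2 breaks, and no new bond joins atoms that were apart at the start.

The step drawn here, read from left to right, is a retro-Diels-Alder loss of dinitrogen from the bicyclic adduct of an azine and an alkene.

What is the reactant? C2 and C9 are its bridgehead carbons, and three bridges of two atoms each run between them. One bridge is N8 and N4, two nitrogens joined by a double bond, with N8 on C2 and N4 on C9. A second is N3 and C1, also joined by a double bond, with N3 on C2 and C1 on C9. The third is saturated: a methylene group on C2 and, on C9, a carbon that bears the acetoxy group. Any two of these bridges close a ring of six atoms.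

What leaves? The bridge of two nitrogens goes as one piece of the molecule. With C9-N4 and N8-C2 broken, N4-N8 rises to a triple bond, and the fragment is dinitrogen, `N#N`.

What stays behind? The remainder is `CC(=O)O[C@@H]1[CH:9]=[CH:1][N:3]=[CH:2]C1`, a single ring of six atoms, one of them nitrogen. Its bonding differs from that of the bridges it came from. C9-C1 rises to a double bond. C2-N3 rises to a double bond. N3-C1 drops to a single bond. The one double bond of the carbon-nitrogen bridge has thus given way to two double bonds, one on each side of N3-C1.

What do the reacting atoms bear? C9 and C2 each carry one hydrogen and no other group, C1 also carries one hydrogen, and N3 carries no substituent. The acetoxy group stands on the carbon next to C9, bound there through its ester oxygen. The carbon next to C2 on that bridge is the methylene group. Both of these carbons stay saturated in the product.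

Are the two carbons that lose nitrogen alike? As drawn, they are not. C9 has C1 and the acetoxy-bearing carbon as neighbours, and C2 has N3 and the methylene group. No atom in any of the drawn species carries a formal charge.

A bond's progress is the share made of its change in Wiberg bond order from end to end of the path; the energies, electronic, in the gas phase, at B3LYP-D3(BJ)/def2-SVP, count from the minimum at the reactant end of the path.

The step has a barrier of 6.9 kcal/mol and a reaction energy of -35.1 kcal/mol.

The saddle point in numbers: C9-N4 1.86 Å (bond order 0.56) and N8-C2 1.78 Å (bond order 0.60).

38%: so far, on the mean, the two breaking bonds have come at the saddle point; over 376 steps of the class, computed alike, the median is 39%, and the middle eight tenths run from 36% to 42%: this step lies inside that span.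

Halved at the median of their reaction energies, -35.3 kcal/mol, these steps show a median of 38% at the saddle points of the more downhill half and of 39% in the other half: within a point of each other: in this class the two halves do not part; this step is of the less downhill half.

Three classes, computed alike and ordered by their median reaction energies, each with that median and, behind it, the median of how far the bonds have come at its saddle points: this step's class, 376 steps: -35.3 kcal/mol, 39%; a rearrangement of an isocyanide to a nitrile, 195 steps: -19.3 kcal/mol, 61%; an uncatalysed transfer of two hydrogens from an alcohol to an imine, 92 steps: +4.0 kcal/mol, 51%.

A next step of this step's class has 3 points to allow for around the class's median: eight of ten or more of its steps keep within that.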